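Take nothing on trust, and begin at the reactant end of the path, with two separate molecules and the drawing alone: `C/[CH:8]=[N+:4]1\CCC(=O)[N-:3]1.C/[CH:5]=[N:7]/C>>C[C@H:8]1[N:4]2CCC(=O)[N:3]2[C@H:5](C)[N:7]1C`.

The step drawn here, read from left to right, is a 1,3-dipolar cycloaddition of an azomethine imine to an imine.

Check that drawing atom by atom. The left-hand molecule holds a five-membered ring with a carbonyl group and two methylene groups in it. N3 and N4 are the ring's other two atoms, and they are bonded to each other. N3 carries the formal negative charge and is attached to the carbonyl carbon. N4 carries the formal positive charge and is double-bonded to C8, which lies outside the ring and bears a methyl group. In the partner, C5 is double-bonded to N7, and each of these two atoms bears one methyl group.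

Now read across the arrow. Two bonds form: C8-N7 and N3-C5. C8-N4 drops to a single bond. N7-C5 drops to a single bond. The product as drawn holds two five-membered rings that share an edge. N3 and N4 are the shared atoms, and neither carries a formal charge on the right. C8 and C5 each stand between two nitrogen atoms and each keeps its methyl group. N7 ends up with three carbon neighbours: C8, C5 and its own methyl group.

The drawing stops at connectivity; the rest has to come from the calculation. For the bonds, by bond order is meant the Wiberg bond order in the IAO basis, by charge the IAO charge. For the energies, here the level is B3LYP-D3(BJ)/def2-SVP in the gas phase, energies are told in electronic energy and a barrier is measured from the complex of the two partners, save where something else is named. This path runs through the exo transition state, with the methyl group on C5 pointing away from N4.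

Where, then, does the transition state lie?

48% of the stretch of the path in which the bonds change lies before the transition state. And what do C8-N7 and N3-C5 look like at that point? 48% into the stretch of the path in which the bonds change, the electronic energy at B3LYP-D3(BJ)/def2-SVP in the gas phase stands at 11.6 kcal/mol above the complex of the two partners; C8-N7 is 1.96 Å long (bond order 0.45), N3-C5 is 2.17 Å long (0.31).

How high is that summit, really? The calculation finds a barrier that comes to 11.6 kcal/mol in electronic energy above the complex of the two partners at B3LYP-D3(BJ)/def2-SVP in the gas phase. Beside it stands a barrier that comes to 13.6 kcal/mol in electronic energy above the complex of the two partners at ωB97M-V/def2-TZVP//B3LYP-D3(BJ)/def2-SVP in the gas phase.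

How much of their change have the forming bonds made by then, taken as a pair? The two forming bonds have made 38% of their change in bond order at the transition state, on average: by that measure (under 40% early, over 60% late) it is early; where it lies on the way, in per cent of the stretch, is another measure. The path has a single stage.

Beyond the transition state, how long are C8-N7 and N3-C5, and what are their bond orders? 99% into the stretch of the path in which the bonds change, the electronic energy at B3LYP-D3(BJ)/def2-SVP in the gas phase stands at 12.3 kcal/mol below the complex of the two partners; C8-N7 is 1.48 Å long (bond order 0.96), N3-C5 is 1.58 Å long (0.86). From the point at 99% of that stretch the energy has 7.3 kcal/mol yet to fall to the minimum at the product end of the path. Overall the calculation arrives at a reaction energy of -19.6 kcal/mol in electronic energy between the minima at the two ends of the path at B3LYP-D3(BJ)/def2-SVP in the gas phase.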